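What exactly changes in this step, bond by bond?

Look at the groups on the reacting atoms in `COC(=O)c1ccccc1[C:10]1=[CH:5][C:2](=[O:1])[C:8](=[O:9])[O:3]1>>COC(=O)c1ccccc1[C:10]([CH:5]=[C:2]=[O:1])=[O:3].[C-:8]#[O+:9]`: C10 bears a benzene ring, and that benzene ring carries a methyl ester group on the carbon next to the point of attachment; C5 bears one hydrogen; C2 and C8 each bear an oxo oxygen, O1 and O9 respectively; O3 is an ether-type ring oxygen, joined to C8 and C10. As drawn, from left to right, this step is a loss of carbon monoxide from a furan-2,3-dione to an alpha-oxoketene.

The left side is one molecule, `COC(=O)c1ccccc1[C:10]1=[CH:5][C:2](=[O:1])[C:8](=[O:9])[O:3]1`, whose ring has five members, four carbons and one oxygen. Walking along it once gives C10, C5, C2, C8, O3, with a double bond between C10 and C5 and the two oxo carbons side by side. The right side holds two molecules. One is the open chain `COC(=O)c1ccccc1[C:10](=[O:3])[CH:5]=[C:2]=[O:1]`, where C10 has three partners, the benzene ring, O3 and C5, and where C2 ends the chain with double bonds to C5 and to O1. The other is carbon monoxide, `[C-:8]#[O+:9]`, made of C8 and O9.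

Two bonds break: O3-C8 and C8-C2. No new bond joins two atoms that stood apart on the left. O3-C10 rises to a double bond, C2-C5 rises to a double bond, and C5-C10 drops to a single bond. C8-O9 is drawn double on the left and triple on the right, with a formal minus on C8 and a formal plus on O9.

Only the level of the energy changes: the geometries are those of B3LYP-D3(BJ)/def2-SVP; each reaction energy is taken between the separate, relaxed molecules of the two sides; the comparison is of electronic energies in the gas phase. For this step the calculation gives a reaction energy of 20.1 kcal/mol at B3LYP/def2-SVP and of 21.6 kcal/mol at B3LYP-D3(BJ)/def2-SVP; the shift is +1.5 kcal/mol. Over 350 counted steps of this class, the same change of level shifts the reaction energy by +3.0 kcal/mol in the median, by +2.6 kcal/mol to +3.2 kcal/mol in eight of ten; among those counted, this step lies under that span. As to a further step of the class, its reaction energy at B3LYP/def2-SVP plus 3.0 kcal/mol stands for the one at B3LYP-D3(BJ)/def2-SVP; the margin is 0.4 kcal/mol (how far the span above reaches from its median); it is the shift's spread that the margin measures: how near either level comes to the true value is another matter. Worked on this step, 20.1 kcal/mol plus 3.0 kcal/mol makes 23.1 kcal/mol; the calculation at B3LYP-D3(BJ)/def2-SVP has 21.6 kcal/mol, 1.5 kcal/mol away, outside the margin. On the same geometries the more reliable ωB97M-V/def2-TZVP gives this step a reaction energy of +14.4 kcal/mol.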